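What could the forecaster see, and what was hidden from it? It had the two drawn structures, the bonds that change, and the method. It had no number from any calculation. I start from the same place.

The reactant is `C#C[CH2:1][C@:9]1(C)C[NH:4]1`. I see a ring of three atoms holding C9, a methylene carbon and N4. C9 carries a methyl group and the propargyl group, attached through C1. The product is `C#C[CH2:1][NH+:4]1C[C-:9]1C`. The ring is still there. C1 now sits on N4, which is drawn as an ammonium centre, and C9 is drawn with a negative formal charge. Two bonds change. C1-N4 forms. C9-C1 breaks. C9 and N4 are ring neighbours, so the reacting atoms make a ring of three atoms at the saddle point.

Now the forecast. The forecaster pictured C1 sliding across the bond between C9 and N4, partly attached to both on the way. It reasoned that a neutral amine going to separated charges should cost a great deal of energy with no solvent around. The forecaster argued that the barrier would be that cost plus a small extra. It thought the alkyne could spread charge on the migrating carbon and would ease the shift somewhat. The forecaster judged the amine nitrogen a middling nucleophile and the carbanion a poor leaving group. The forecaster concluded that the transition state should be late and should look like the charged product. It expected the new bond to be advanced but incomplete there, and it expected the old bond to be stretched somewhat further than the new one.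

I turn to geometry next. The calculation starts with C9-C1 at 1.53 Å at the reactant end of the path. At the saddle point it gives lengths of 1.85 Å for C1-N4 and 2.06 Å for C9-C1 at the transition state. The new bond then settles, with C1-N4 at 1.47 Å at the product end of the path. The calculation also gives a single imaginary frequency of 671i cm-1, and the path runs in one stage.

How far have the bonds changed at the top? One convention is needed: charges are IAO charges and bond orders are Wiberg bond orders in the IAO basis, at B3LYP-D3(BJ)/def2-SVP. The calculation gives a bond order of 0.51 for C1-N4 at the transition state and a bond order of 0.39 for C9-C1. As an average, the two forming and breaking bonds have made 57% of their change in bond order on average. The drawn product puts a negative charge on C9. I check that atom. The calculation gives a charge of 0.13 e on C9 at the reactant end of the path, and then a charge of -0.11 e on C9 at the transition state.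

Now the energies. The convention again comes once: unless something else is named, an energy here is an electronic energy at ωB97M-V/def2-TZVP on geometries from B3LYP-D3(BJ)/def2-SVP in the gas phase, and a barrier is counted from the minimum at the reactant end of the path. For the cost of the product the calculation gives a reaction energy of 59.9 kcal/mol in electronic energy between the minima at the two ends of the path at ωB97M-V/def2-TZVP//B3LYP-D3(BJ)/def2-SVP in the gas phase. For the climb it gives a barrier of 108.9 kcal/mol in electronic energy above the minimum at the reactant end of the path at ωB97M-V/def2-TZVP//B3LYP-D3(BJ)/def2-SVP in the gas phase.

I go through the guesses one by one. On the forming bond, the blind forecast of 1.95 Å for C1-N4 at the transition state came out 0.10 Å too long, which counts as a hit. On the breaking bond, the forecast of 2.15 Å for C9-C1 came out 0.09 Å too long, which counts as a hit. On the place of the saddle point along the path, the blind forecast that the transition state would be late does not hold: this is a central transition state. On the height, the blind forecast of 52.0 kcal/mol for the barrier in electronic energy above the minimum at the reactant end of the path at ωB97M-V/def2-TZVP//B3LYP-D3(BJ)/def2-SVP in the gas phase came out 56.9 kcal/mol too low.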